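`C/[N:8]=[C:7](N)/[C:4](N)=[CH:2]\C`

Both reactions share one skeleton and one event. A chain of four reacting atoms, C2, C4, C7 and N8, closes to a ring of four atoms. C2-N8 forms. In the drawn structures C4-C2 drops to a single bond, the link from C4 to C7 rises to a double bond, and C7-N8 drops to a single bond. C2 carries a methyl group, C4 an amino group and N8 a methyl group in both members.

The one change sits on C7. In the amino member, `C/[N:8]=[C:7](N)/[C:4](N)=[CH:2]\C>>C[N:8]1[C:7](N)=[C:4](N)[C@@H:2]1C`, C7 bears an amino group; in the methyl member, `C/[N:8]=[C:7](C)/[C:4](N)=[CH:2]\C>>C[N:8]1[C:7](C)=[C:4](N)[CH:2]1C`, it bears a methyl group. C7 takes no part in the new bond, yet it is directly joined to N8, one end of that bond, and both of its bonds within the chain change order. What does this exchange do to the height of the barrier? How far has the new bond come at each transition state, and what charge sits on its two ends?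

For the energies, the level is ωB97M-V/def2-TZVP//B3LYP-D3(BJ)/def2-SVP in the gas phase and the energies are given in electronic energy, unless something else is named; a barrier is counted from the minimum at the reactant end of the path. The calculation gives the answer on the barrier as a difference: from the methyl member to the amino member the barrier in electronic energy above the minimum at the reactant end of the path at ωB97M-V/def2-TZVP//B3LYP-D3(BJ)/def2-SVP in the gas phase goes up by 5.0 kcal/mol, from 47.1 kcal/mol to 52.1 kcal/mol.

The two transition states are taken next, quantity by quantity. For what comes now, charges are IAO charges and bond orders are Wiberg bond orders in the IAO basis, at B3LYP-D3(BJ)/def2-SVP. C2-N8 is the only bond that is made from nothing. According to the calculation, the share of its change in bond order that C2-N8 has made at the transition state of the methyl member, 55%, and that at the transition state of the amino member, 55%, are about the same. As to the place of the saddle point along the path, the transition state is central in both members.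

The atoms at the ends of the new bond are the next object of inquiry. N8 is the neighbour of the varied position. The calculation finds that the charge on N8 at the transition state of the methyl member, -0.28 e, is more positive than that at the transition state of the amino member, -0.32 e. C2 lies at the other end of the chain, separated from C7 by C4. There the calculation finds that the charge on C2 at the transition state of the amino member, 0.00 e, is more positive than that at the transition state of the methyl member, -0.03 e.

Where does each step end? By the calculation, the reaction energy in electronic energy between the minima at the two ends of the path at ωB97M-V/def2-TZVP//B3LYP-D3(BJ)/def2-SVP in the gas phase for the methyl member, 14.5 kcal/mol, is lower than that for the amino member, 23.1 kcal/mol.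

A pair of reactions allows a statement about that pair alone. Which charge on the ring nitrogen goes with the lower barrier here?

In this pair the lower barrier in electronic energy above the minimum at the reactant end of the path at ωB97M-V/def2-TZVP//B3LYP-D3(BJ)/def2-SVP in the gas phase goes with the less negative charge on N8 at the transition state.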